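Notes to self on the ring contraction of `N[c:2]1o[cH:8][c:7](O)[c:1]1O` to `N[C@:2]12O[C@H:8]1[C:7](O)=[C:1]2O`.

Start with what sits where. The reactant is a five-membered ring holding one oxygen. C2 carries the amino group and is bonded to the ring oxygen and to C1. C1 and C7 each carry a hydroxyl group. C8 carries a hydrogen and is the other neighbour of the ring oxygen. C2 and C8 both touch the same oxygen without being bonded to each other.

In the product that gap is closed: C2-C8 forms. The drawn product then has two small rings sharing this bond, one with the oxygen, one with C1 and C7. In the drawing C2-C1 drops to a single bond, C7-C8 drops to a single bond, and C1-C7 rises to a double bond. At the saddle point the reacting atoms C2 and C8 form a ring of three atoms with the bridging oxygen.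

The saddle point and the minima on both sides were optimised once, at B3LYP-D3(BJ)/def2-SVP; every other level is a single point on those geometries. Questions to carry along: how high is the barrier, how much energy does the product cost, and how much does each number move when the level changes?

Convention for all energies below: unless something else is named, an energy here is an electronic energy at B3LYP-D3(BJ)/def2-SVP in the gas phase, and a barrier is counted from the minimum at the reactant end of the path.

For the geometry's own level the calculation gives a barrier of 78.9 kcal/mol in electronic energy above the minimum at the reactant end of the path at B3LYP-D3(BJ)/def2-SVP in the gas phase. The product end comes with a reaction energy of 59.7 kcal/mol in electronic energy between the minima at the two ends of the path at B3LYP-D3(BJ)/def2-SVP in the gas phase.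

Same functional and basis set, with the D3 term left off: the calculation gives a barrier of 78.5 kcal/mol in electronic energy above the minimum at the reactant end of the path at B3LYP/def2-SVP//B3LYP-D3(BJ)/def2-SVP in the gas phase. As a shift, going from B3LYP-D3(BJ)/def2-SVP to B3LYP/def2-SVP//B3LYP-D3(BJ)/def2-SVP, in electronic energy in the gas phase, moves the barrier, counted from the minimum at the reactant end of the path, by 0.4 kcal/mol, which counts as about the same. The product end has a reaction energy of 59.1 kcal/mol in electronic energy between the minima at the two ends of the path at B3LYP/def2-SVP//B3LYP-D3(BJ)/def2-SVP in the gas phase.

Next functional, other basis set: the calculation gives a barrier of 78.1 kcal/mol in electronic energy above the minimum at the reactant end of the path at M06-2X/def2-TZVP//B3LYP-D3(BJ)/def2-SVP in the gas phase. Here going from B3LYP-D3(BJ)/def2-SVP to M06-2X/def2-TZVP//B3LYP-D3(BJ)/def2-SVP, in electronic energy in the gas phase, moves the barrier, counted from the minimum at the reactant end of the path, by 0.8 kcal/mol, which counts as about the same. Alongside it stands a reaction energy of 55.2 kcal/mol in electronic energy between the minima at the two ends of the path at M06-2X/def2-TZVP//B3LYP-D3(BJ)/def2-SVP in the gas phase.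

Third functional, with that basis set kept: the calculation gives a barrier of 77.0 kcal/mol in electronic energy above the minimum at the reactant end of the path at ωB97M-V/def2-TZVP//B3LYP-D3(BJ)/def2-SVP in the gas phase. The product end has a reaction energy of 53.9 kcal/mol in electronic energy between the minima at the two ends of the path at ωB97M-V/def2-TZVP//B3LYP-D3(BJ)/def2-SVP in the gas phase. For the barrier, going from B3LYP-D3(BJ)/def2-SVP to ωB97M-V/def2-TZVP//B3LYP-D3(BJ)/def2-SVP, in electronic energy in the gas phase, lowers the barrier, counted from the minimum at the reactant end of the path, by 1.9 kcal/mol.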